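`O[NH:10][C:12](=[O:4])[c:11]1ccc[cH:13][c:5]1-[c:1]1[c:8]([C:7]([NH:2]c2ccccn2)=[O:6])ccc[cH:9]1`
`[O-][N+:16]([c:18]1[c:20](-[c:19]2[n:15](C3CCCC[CH2:17]3)cn[cH:21]2)[cH:24]cc[cH:22]1)=[O:23]`

A pair of benzene rings joined by the single bond C5-C1 forms the core of molecule A, `O[NH:10][C:12](=[O:4])[c:11]1ccc[cH:13][c:5]1-[c:1]1[c:8]([C:7]([NH:2]c2ccccn2)=[O:6])ccc[cH:9]1`; one ring carries an amide group whose nitrogen bears a hydroxyl group, and the other carries an amide group whose nitrogen bears a pyridine ring. A benzene ring and an imidazole ring joined by the single bond C20-C19 form the core of molecule B, `[O-][N+:16]([c:18]1[c:20](-[c:19]2[n:15](C3CCCC[CH2:17]3)cn[cH:21]2)[cH:24]cc[cH:22]1)=[O:23]`; the benzene ring carries a nitro group, and the imidazole ring carries a cyclohexane ring on a nitrogen. In each the step is a rotation about the bond between two aromatic rings, by way of the flat form. Alike at both axes is the pattern of neighbours: each ring offers one substituted atom and one unsubstituted atom beside the bond. The difference lies in the partner: a benzene ring meets a benzene ring in the first case and an imidazole ring in the second. Geometries and energies were computed with OrbMol v2, a neural network potential. Reading each axis begins with the ring atoms bonded to its two carbons, as these atoms pass one another during the turn. Around C5-C1 of molecule A, C8 bears an acyl carbon, C9 bears a hydrogen, C11 bears an acyl carbon and C13 bears a hydrogen. At the saddle point C11 of molecule A faces C9 and C13 faces C8. At the start the twist of one ring against the other of molecule A is about 75°, at the saddle point 0°, at the end about 75°. On the edge where C11 of molecule A faces C9, the closest contact at the saddle point is C12···H9 at 2.10 Å. The carbonyl oxygens of the amide groups are O4 and O6; H10 sits on the nitrogen bearing the hydroxyl group, and H2 on the nitrogen bearing the pyridine ring. At the start the distance H10···O6 of molecule A is 2.0 Å, at the saddle point 5.9 Å, at the end 7.3 Å, and at the start the distance H2···O4 of molecule A is 7.3 Å, at the saddle point 6.0 Å, at the end 2.0 Å. The group joined through C12-C11 of molecule A turns as well, and a turn about C8-C7 of molecule A comes with the motion. The potential was trained to reproduce ωB97M-V/def2-TZVPD. Next to the axis of molecule B, C24 bears a hydrogen, C18 bears a nitro group, C21 bears a hydrogen and N15 bears a branched alkyl carbon. In the flat form of molecule B C18 lines up with C21, and C24 with N15. In each molecule one way over the top was computed, and more may exist. The twist of one ring against the other of molecule B goes from about 80° at the start to 0° at the saddle point and to about 80° at the end. The label H17 marks a hydrogen on the cyclohexane ring, on a carbon next to the one bonded to N15. Where C18 of molecule B passes C21, N16···H21 closes to 2.26 Å at the saddle point, and where C24 of molecule B passes N15, H24···H17 closes to 1.86 Å at the saddle point. N16-C18 of molecule B turns as well on the way. The measure is electronic energy in the gas phase, the zero the starting form. The calculation gives a barrier of 18.1 kcal/mol for molecule A and a 12.2 kcal/mol barrier for molecule B. One starting conformer of each molecule was followed. The end of molecule A lies at 0.7 kcal/mol against the start, which counts as level, and end minus start of molecule B comes to 0.0 kcal/mol, and the two count as level. Molecule B passes over a barrier 5.9 kcal/mol lower than that of molecule A. C20-C19 of molecule B keeps the value 1.48 Å from start to end, and the angle C18-C20-C19 of molecule B is 123° at all three points. These are different molecules, so a gap in barrier need not come from the axis alone.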